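`COC(=O)C[S@:6](=[O:5])[S:3][CH3:9]`

As drawn, the sulfur S6 carries three groups: a double-bonded oxygen O5, a second sulfur S3, and a methylene that leads on to a methyl ester. S3 in turn bears a methyl carbon, C9, and one of the three hydrogens on C9 is named H9. The reaction as drawn is `COC(=O)C[S@:6](=[O:5])[S:3][CH3:9]>>COC(=O)C[S:6][OH:5].[S:3]=[CH2:9]`. As drawn, from left to right, this step is a syn elimination of a thiosulfinate over five centres, giving a thiocarbonyl compound and a sulfenic acid. S6 is a stereocentre in the reactant, drawn with one defined configuration. H9 moves from C9 to O5: the H9-C9 bond breaks and the H9-O5 bond forms. The S3-S6 bond breaks as well, which parts the reactant into two molecules. S6-O5 drops to a single bond and C9-S3 rises to a double bond. In the sulfenic acid `COC(=O)C[S:6][OH:5]`, S6 now bears a hydroxy group; in `[CH2:9]=[S:3]`, C9 bears two hydrogens and a double bond to S3. Barriers from the reactant at its lowest located minimum, in electronic energy, in the gas phase, on geometries optimised at B3LYP-D3(BJ)/def2-SVP. At M06-2X/def2-TZVP this step's barrier is 25.7 kcal/mol, at ωB97M-V/def2-TZVP 28.0 kcal/mol: a move by +2.3 kcal/mol. In its class the 96 steps computed alike have a median move of +2.1 kcal/mol; between +1.8 kcal/mol and +2.2 kcal/mol fall eight of ten moves: this step lies over the upper end of that span. The barrier at ωB97M-V/def2-TZVP of a next step computed alike is estimated by its barrier at M06-2X/def2-TZVP with the class's median added, give or take 0.3 kcal/mol: it held in eight of ten or more of these steps. Taken as it is, this step's barrier at M06-2X/def2-TZVP misses the one at ωB97M-V/def2-TZVP by 2.3 kcal/mol; with the median added the sum reads 27.8 kcal/mol and misses by 0.2 kcal/mol: within the allowance; that allowance is the span's longer side from the median: a step can lie beyond the end nearer the median and within the allowance. This step is itself among the 96 steps counted.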